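Look first at what is drawn, before any energy. You have `C[CH:1]=[N+:5]=[N-:9]`, a diazo compound. C1 carries a methyl group and one hydrogen, and it is bonded to N5, which is bonded to the end nitrogen N9. The partner is `Fc1cc(F)cc(C[C:8]#[CH:6])c1`, an alkyne. C6 at the tip carries one hydrogen, and C8 carries a methylene group leading to a benzene ring with two fluorines. C1 and C8 each hold a carbon substituent; C6 holds a hydrogen and N9 holds none.

How can these two molecules join? C1 and N9 are the two ends of the diazo unit, and C6 and C8 are the two ends of the triple bond. Each end of one must find an end of the other, and a ring of five atoms closes. That gives you a fork with two ways of pairing them. One way is `C[CH:1]=[N+:5]=[N-:9].Fc1cc(F)cc(C[C:8]#[CH:6])c1>>C[C@@H:1]1[N:5]=[N:9][C:8](Cc2cc(F)cc(F)c2)=[CH:6]1`: C1-C6 forms and N9-C8 forms, and the benzyl-type carbon chain ends on the ring carbon next to nitrogen. This is the path called substituted carbon at nitrogen. The other way is `C[CH:1]=[N+:5]=[N-:9].Fc1cc(F)cc(C[C:8]#[CH:6])c1>>C[C@@H:1]1[N:5]=[N:9][CH:6]=[C:8]1Cc1cc(F)cc(F)c1`: C1-C8 forms and N9-C6 forms, and this is the path called substituted carbon at carbon. In both drawings C1-N5 drops to a single bond and the triple bond ends as a ring double bond.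

Which pairing would you bet on from the structures alone? The forecaster reasoned that C1 would be the nucleophilic end of the dipole. It reasoned that C1 would seek the alkyne carbon with the larger coefficient in the empty orbital, and that this would be the terminal carbon C6. The forecaster expected that N9 would then close onto C8. The forecaster argued that the other pairing would bring the methyl group on C1 and the benzyl group on C8 close together across the new carbon-carbon bond. The forecaster expected that the substituted carbon at nitrogen path would have the lower barrier.

The level here is ωB97M-V/def2-TZVP//B3LYP-D3(BJ)/def2-SVP in the gas phase and the kind of energy electronic energy, save where another is named; a barrier is measured from the separated molecules. On the two barriers, the blind forecast that the substituted carbon at nitrogen path would have the lower barrier does not hold: the barrier in electronic energy above the separated molecules at ωB97M-V/def2-TZVP//B3LYP-D3(BJ)/def2-SVP in the gas phase on the substituted carbon at nitrogen path, 13.7 kcal/mol, and that on the substituted carbon at carbon path, 13.9 kcal/mol, are about the same.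

Now walk to the saddle points. On both paths the reacting atoms form a ring of five atoms at the transition state. The charges are IAO charges and the bond orders are of Wiberg's kind, in the IAO basis, at B3LYP-D3(BJ)/def2-SVP. How far have the new bonds come? C1-C6 has covered 29% of the way to its product bond order at the transition state of the substituted carbon at nitrogen path, and N9-C8 has covered 20% of the way to its product bond order. Turn to the other path: C1-C8 has covered 29% of the way to its product bond order at the transition state of the substituted carbon at carbon path, and N9-C6 has covered 24% of the way to its product bond order. The transition state is early in both paths.

Now put the two saddle points side by side: the barrier in electronic energy above the separated molecules at ωB97M-V/def2-TZVP//B3LYP-D3(BJ)/def2-SVP in the gas phase of the substituted carbon at carbon path and that of the substituted carbon at nitrogen path lie 0.2 kcal/mol apart, which counts as about the same. As for choosing between them, the substituted carbon at nitrogen path and the substituted carbon at carbon path lie too close to name a winner.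

What do the charges at the saddle points show you? At the carbon bearing the methyl group, the charge on C1 at the transition state of the substituted carbon at nitrogen path, -0.12 e, and that at the transition state of the substituted carbon at carbon path, -0.13 e, are about the same. Next come the alkyne carbons, which carry -0.26 e on C6 at the transition state of the substituted carbon at nitrogen path and -0.06 e on C8. On the other path, the alkyne carbons carry -0.25 e on C6 at the transition state of the substituted carbon at carbon path and -0.07 e on C8.

And the products? In one ring C8 is bonded to N9, and in the other C8 is bonded to C1. For these two rings, the reaction energy in electronic energy between the separate, relaxed molecules of the two sides at ωB97M-V/def2-TZVP//B3LYP-D3(BJ)/def2-SVP in the gas phase on the substituted carbon at nitrogen path, -59.8 kcal/mol, and that on the substituted carbon at carbon path, -59.1 kcal/mol, are about the same. You can also read the barriers at the level used for the geometries, and there the barrier in electronic energy above the separated molecules at B3LYP-D3(BJ)/def2-SVP in the gas phase on the substituted carbon at nitrogen path, 10.6 kcal/mol, and that on the substituted carbon at carbon path, 10.6 kcal/mol, are about the same.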